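As drawn, `[H]/N=[C:5](\C)[CH:2](C)[C:8]#[N:6]` has a saturated carbon, C2, that carries a methyl group, a hydrogen, the cyano group made of C8 and N6, and the imine carbon C5. C5 in turn bears a methyl group and the doubly bonded nitrogen with its hydrogen. In the product `[H]/N=[C:5](\C)[N:6]=[C:8]=[CH:2]C` the same C5, with both of its groups unchanged, sits on N6.

Which bonds have to change for that? C2-C5 breaks and C5-N6 forms. In the drawing C2-C8 rises to a double bond, and C8-N6, a triple bond at the start, ends as a double bond. The reacting atoms C5, C2, C8 and N6 make up a ring of four atoms at the transition state.

What would one expect from these structures alone? The forecaster reasoned that C5 would have to come away from C2 to a great extent before N6 could reach it at bonding distance. It reasoned that the new bond to nitrogen would therefore form only as the top of the path is passed, and that the whole shift would still be a single continuous event. The forecaster thought that giving up a nitrile would cost energy, so that the transition state should lie late. The forecaster argued that a lone pair on N6 and the imine nitrogen on C5 would ease the passage, yet it expected a high barrier for a shift through so small a ring.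

Two conventions are needed to follow the path. For the bonds, by bond order is meant the Wiberg bond order in the IAO basis. For the energies, the level is B3LYP-D3(BJ)/def2-SVP in the gas phase and the energies are given in electronic energy, unless something else is named; a barrier is counted from the minimum at the reactant end of the path.

Where do C5, C2 and N6 stand on the way up? In the calculation, at 26% of the stretch of the path in which the bonds change the electronic energy at B3LYP-D3(BJ)/def2-SVP in the gas phase is 62.7 kcal/mol above the minimum at the reactant end of the path, with C5-N6 at 2.34 Å (bond order 0.09), C2-C5 at 2.05 Å (0.58).

The next thing to look at is the same pair of distances close to the top of the path. There, at 51% of that stretch the energy is 82.2 kcal/mol, with C5-N6 at 2.00 Å (bond order 0.32), C2-C5 at 2.35 Å (0.18).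

Do the two bonds change one after the other? On the sequence: the blind forecast that C2-C5 would change before C5-N6 along the path holds: along the path C5-N6 lags behind C2-C5.

Is there any pause on the way from one end to the other? The forecast that the path would run in one stage holds: the path runs in one stage.

Where along the bond changes does the top lie? As for its position, the forecast that the transition state would be late does not hold: judged by how far the bond changes have come, the transition state is central.

How high is the top? The path's own summit corresponds to a barrier in electronic energy above the minimum at the reactant end of the path at B3LYP-D3(BJ)/def2-SVP in the gas phase that comes to 82.5 kcal/mol. On the same geometries the second method yields a barrier in electronic energy above the minimum at the reactant end of the path at ωB97M-V/def2-TZVP//B3LYP-D3(BJ)/def2-SVP in the gas phase that comes to 87.6 kcal/mol. Concerning the height, the blind forecast of 40.0 kcal/mol for the barrier in electronic energy above the minimum at the reactant end of the path at B3LYP-D3(BJ)/def2-SVP in the gas phase came out 42.5 kcal/mol too low.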